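Let us begin with what the forecaster could see: the drawing, the list of bonds that change, the level and the medium. It could see no number from the calculation, neither an energy nor a length nor a bond order. So we put the drawing on the board: `c1co[c:5]([B:4]2OCCO2)c1.C[C:3](=[O:1])[OH:6]>>c1co[cH:5]c1.C[C:3]([O:1][B:4]1OCCO1)=[O:6]`.

The step drawn here, read from left to right, is a protonolysis of a carbon-boron bond by a carboxylic acid through a six-membered ring.

Partner A is `c1co[c:5]([B:4]2OCCO2)c1`, which bears B4 and C5, and partner B is `C[C:3](=[O:1])[OH:6]`, which bears O1, C3, O6 and H6. Partner A carries boron on the furan carbon next to the ring oxygen, and that boron sits in a five-membered ring with two oxygens. Partner B has the carbonyl oxygen O1 and the hydroxyl oxygen O6 on the same carbon, C3. Reading across the arrow, B4-O1 and C5-H6 form, while B4-C5 and H6-O6 break. We can walk the ring of six reacting atoms with a marker: B4, C5, H6, O6, C3, O1, and back to B4.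

The forecaster reasoned that boron on its cyclic diol ester would be only moderately electron-poor. It argued that the contact with the carbonyl oxygen would be real but not strong. It also assumed that the carboxylic acid would be a weak proton donor. The passage through the ring should pay for disturbing the furan ring and for stretching a fairly strong carbon-boron bond. The new boron-oxygen contact should offset part of that bill. From these costs the forecaster inferred a figure for the barrier above the separated molecules. For the geometry it expected B4-C5 to be stretched beyond its resting length and still unbroken. It expected H6-O6 to be clearly stretched as well, with the proton on its way over to C5. It pictured bond making and bond breaking as comparably advanced, and it judged that the reaction would be neither strongly downhill nor strongly uphill. The forecaster concluded that the transition state would be central.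

We start on the carbon-boron bond, with B4-C5 measuring 1.55 Å at the reactant end of the path and B4-C5 measuring 1.70 Å at the transition state. The forecast of 1.95 Å for B4-C5 came out 0.25 Å too long.

Next comes the oxygen-hydrogen bond of the acid, with H6-O6 measuring 0.98 Å at the reactant end of the path and H6-O6 measuring 1.28 Å at the transition state. The forecast of 1.25 Å for H6-O6 came out 0.03 Å too short, which counts as a hit.

The two new bonds go on the board as well, with B4-O1 measuring 1.55 Å and C5-H6 measuring 1.33 Å. The path ends with B4-O1 measuring 1.38 Å at the product end of the path and C5-H6 measuring 1.09 Å.

How far has each bond travelled at the saddle point? Bond orders are Wiberg bond orders in the IAO basis and charges are IAO charges, at B3LYP-D3(BJ)/def2-SVP. B4-O1 has made 67% of its change in bond order at the transition state, and C5-H6 has made 45% of its change in bond order. B4-C5 has made 29% of its change in bond order, and H6-O6 has made 54% of its change in bond order. On average the four forming and breaking bonds stand at 49% of their change in bond order. The blind forecast that the transition state would be central holds: this is a central transition state.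

Inside the acid, the carboxyl carbon shows O6-C3 with a bond order of 1.48 at the transition state and C3-O1 with a bond order of 1.34. The carbonyl oxygen carries O1 with a charge of -0.47 e at the reactant end of the path and O1 with a charge of -0.36 e at the transition state. Between the partners, partner B has given up 0.12 e of charge at the transition state, and partner A has taken up 0.12 e of charge at the transition state.

What moves as the system crosses the saddle point? The optimised structure has a single imaginary frequency of 917i cm-1. Of the stretching of the four forming and breaking bonds in the imaginary mode, H6-O6 makes up 50%, and of the stretching of the four forming and breaking bonds in the imaginary mode, C5-H6 makes up 49%. Of the stretching of the four forming and breaking bonds in the imaginary mode, B4-O1 makes up 1%, and of the stretching of the four forming and breaking bonds in the imaginary mode, B4-C5 makes up 1%. Along the path H6-O6 and C5-H6 change together, and the path has a single stage.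

Now the energy. Energies are given in electronic energy at ωB97M-V/def2-TZVP//B3LYP-D3(BJ)/def2-SVP in the gas phase, unless something else is named, and a barrier is counted from the separated molecules. The step as a whole comes to a -13.0 kcal/mol reaction energy in electronic energy between the separate, relaxed molecules of the two sides at ωB97M-V/def2-TZVP//B3LYP-D3(BJ)/def2-SVP in the gas phase.

What do the two partners pay to reach the saddle-point geometry? The electronic distortion energy of partner A at B3LYP-D3(BJ)/def2-SVP in the gas phase, 41.5 kcal/mol, is larger than that of partner B, 36.7 kcal/mol. The 41.5 kcal/mol of electronic energy to distort partner A, the 36.7 kcal/mol of electronic energy to distort partner B and the electronic interaction energy of -68.7 kcal/mol between them add up to the barrier of 9.5 kcal/mol in electronic energy above the separated molecules at B3LYP-D3(BJ)/def2-SVP in the gas phase.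

Last comes the height of the barrier across the functionals on our board. With the saddle point and the minima on both sides kept as optimised at B3LYP-D3(BJ)/def2-SVP, the barrier in electronic energy above the separated molecules in the gas phase comes to 9.5 kcal/mol at B3LYP-D3(BJ)/def2-SVP, 16.6 kcal/mol at B3LYP-D3(BJ)/def2-TZVP, 16.5 kcal/mol at M06-2X/def2-TZVP, 18.2 kcal/mol at ωB97X-D/6-311+G(d,p) and 16.0 kcal/mol at ωB97M-V/def2-TZVP. The blind forecast of 28.0 kcal/mol for the barrier in electronic energy above the separated molecules at ωB97M-V/def2-TZVP//B3LYP-D3(BJ)/def2-SVP in the gas phase came out 12.0 kcal/mol too high.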